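Which bonds have to be made and broken, label by label, in `N#C[C@@H:2]1[C:8](=O)[CH:5]=[C:7]1c1ccco1>>N#C/[CH:2]=[C:7](\c1ccco1)[CH:5]=[C:8]=O`? The step drawn here, read from left to right, is an electrocyclic ring opening of a cyclobutenone to a vinylketene.

Take the left-hand side first: you are looking at a four-membered carbocycle, with a ketone carbonyl and one double bond inside the ring. Where does the cut fall? C8-C2 breaks, and that is the one bond lost outright. And what goes on your list of new bonds? It stays empty: no pair of atoms that stands apart on the left is joined on the right. What, then, becomes of the other three ring bonds? C5-C7 drops to a single bond, C7-C2 rises to a double bond, and C8-C5 rises to a double bond.

What do you have on the right-hand side? An open chain of four carbons, running C2, C7, C5, C8, with the carbonyl carbon of the left side, C8, now the ketene carbon at its end. What sits at the reacting atoms? C2 bears the cyano group and one hydrogen; on the left you see it drawn as a stereocentre, and on the right as an alkene carbon, with the cyano group on the same side of C7-C2 as the furan ring. That furan ring is the substituent on C7, and C5 bears one hydrogen.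

Energies, geometries and harmonic frequencies alike come from B3LYP-D3(BJ)/def2-SVP, gas phase; throughout this class one molecule becomes another; for both reaction energies the reactant side's energy is taken off the product side's: a difference between the minima at the two ends of the path; each species counts as an ideal gas at 1 atm, 298.15 K. In electronic energy the reaction energy is -5.5 kcal/mol, in free energy -7.1 kcal/mol: this step's correction comes to -1.6 kcal/mol. By itself the entropy term is -1.1 kcal/mol: no molecule is gained or lost, so little free motion is traded for vibration or back; the remaining -0.5 kcal/mol of the correction comes from zero-point energy and thermal enthalpy. Class aside, over 550 computed steps in which one molecule becomes another, none larger than 23 non-hydrogen atoms, the corrections centre on a median of +0.7 kcal/mol, with four in five between -1.8 kcal/mol and +3.6 kcal/mol; a step of an unknown class can go by this: add 0.7 kcal/mol to its electronic reaction energy, give or take 2.9 kcal/mol. Set apart as this class, 127 counted steps show a median correction of -1.6 kcal/mol, with -2.4 kcal/mol to -0.8 kcal/mol for four in five; the step told here stands inside that range. On a further step of the class the estimate of the reaction energy in free energy is its electronic reaction energy less 1.6 kcal/mol, give or take 0.8 kcal/mol (how far that range reaches from its median); what the margin covers is the correction's spread, not the error of a reaction energy. Here the rule by the count of molecules yields -4.8 kcal/mol and the calculation -7.1 kcal/mol: a gap of 2.3 kcal/mol, inside that rule's margin of 2.9 kcal/mol. With the class's median, -5.5 kcal/mol less 1.6 kcal/mol, the estimate for this step, -7.1 kcal/mol, meets the computed value to the tenth; of the two the class's rule lands nearer.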